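`N#Cc1cccc(/[N:2]=[CH:8]/[CH:5]=[CH:9]\[CH3:7])c1`

How high is the barrier of the step below, and how does that number depend on the kind of energy and on the starting point of the count?

The imine nitrogen N2 carries an aryl ring with a cyano group and is double-bonded to C8. C8 is joined to C5, C5 is double-bonded to C9, and C9 carries the methyl carbon C7, which holds H7. The step as drawn is `N#Cc1cccc(/[N:2]=[CH:8]/[CH:5]=[CH:9]\[CH3:7])c1>>N#Cc1cccc([NH:2]/[CH:8]=[CH:5]\[CH:9]=[CH2:7])c1`.

The step drawn here, read from left to right, is a [1,5] sigmatropic shift of hydrogen from a methyl group, cis to the imine carbon and facing the lone pair of nitrogen, to the nitrogen of a 1-azadiene, giving a dienamine.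

The H7-N2 bond forms and the H7-C7 bond breaks. C7-C9 and C5-C8 each rise to a double bond, while C9-C5 and C8-N2 each drop to a single bond.

The forecaster reasoned that conjugation would persist along the whole path. It expected a cost from stretching H7-C7 before nitrogen could take the hydrogen. The forecaster thought nitrogen should accept the hydrogen willingly. It expected the cyano-bearing ring to pull electron density from N2 and keep the barrier from dropping much. The forecaster reasoned that the reactant would give up a strong carbon-nitrogen double bond. It expected the extended conjugation of the product to compensate only in part, so the product should lie above the reactant.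

What follows is electronic energy at ωB97M-V/def2-TZVP on geometries from B3LYP-D3(BJ)/def2-SVP in the gas phase, with each barrier counted from the reactant at its lowest located minimum, wherever nothing else is named.

The calculation gives a barrier that comes to 30.8 kcal/mol in electronic energy above the reactant at its lowest located minimum at ωB97M-V/def2-TZVP//B3LYP-D3(BJ)/def2-SVP in the gas phase. The blind forecast of 33.0 kcal/mol for the barrier in electronic energy above the reactant at its lowest located minimum at ωB97M-V/def2-TZVP//B3LYP-D3(BJ)/def2-SVP in the gas phase was 2.2 kcal/mol too high.

Now the kinds of energy, one after the other. Zero-point energy brings a barrier that comes to 28.1 kcal/mol in electronic energy with zero-point energy above the reactant at its lowest located minimum at ωB97M-V/def2-TZVP//B3LYP-D3(BJ)/def2-SVP in the gas phase.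

The enthalpy of activation is the heat content of the transition state minus that of the reactant, with zero-point and thermal vibrational terms included. Its count yields a barrier that comes to 27.4 kcal/mol in enthalpy above the reactant at its lowest located minimum at ωB97M-V/def2-TZVP//B3LYP-D3(BJ)/def2-SVP in the gas phase.

The free energy comes next, with a barrier that comes to 29.1 kcal/mol in free energy (harmonic, 1 atm) above the reactant at its lowest located minimum at ωB97M-V/def2-TZVP//B3LYP-D3(BJ)/def2-SVP in the gas phase. The treatment of the low modes gives a barrier that comes to 28.9 kcal/mol in free energy (low modes after Grimme, 1 atm) above the reactant at its lowest located minimum at ωB97M-V/def2-TZVP//B3LYP-D3(BJ)/def2-SVP in the gas phase. The change of standard state appears in two entries, a barrier that comes to 29.1 kcal/mol in free energy (harmonic, 1 M) above the reactant at its lowest located minimum at ωB97M-V/def2-TZVP//B3LYP-D3(BJ)/def2-SVP in the gas phase and a barrier that comes to 28.9 kcal/mol in free energy (low modes after Grimme, 1 M) above the reactant at its lowest located minimum at ωB97M-V/def2-TZVP//B3LYP-D3(BJ)/def2-SVP in the gas phase.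

From where is the barrier counted? The minimum at the reactant end of the path is a starting point of its own. The count from there yields a barrier that comes to 29.3 kcal/mol in electronic energy above the minimum at the reactant end of the path at ωB97M-V/def2-TZVP//B3LYP-D3(BJ)/def2-SVP in the gas phase.

What remains is where the step leads. The step has a reaction energy of 2.6 kcal/mol in electronic energy between the reactant and the product, each at its lowest located minimum at ωB97M-V/def2-TZVP//B3LYP-D3(BJ)/def2-SVP in the gas phase. The blind forecast of 3.0 kcal/mol for the reaction energy in electronic energy between the reactant and the product, each at its lowest located minimum at ωB97M-V/def2-TZVP//B3LYP-D3(BJ)/def2-SVP in the gas phase was 0.4 kcal/mol too high, which counts as a hit. The path has a reaction energy of 1.9 kcal/mol in electronic energy between the minima at the two ends of the path at ωB97M-V/def2-TZVP//B3LYP-D3(BJ)/def2-SVP in the gas phase. The path also shows a reaction energy of 0.3 kcal/mol in electronic energy between the minima at the two ends of the path at B3LYP-D3(BJ)/def2-SVP in the gas phase.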